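`C[N:1]([CH:2]=[O:5])[C:8](=O)O`

C8-O5 to make and N1-C8 to break: those are the two bonds to read off `C[N:1]([CH:2]=[O:5])[C:8](=O)O>>C/[N:1]=[CH:2]/[O:5][C:8](=O)O`. The class of this step gathers steps that start from one molecule, drawn from two public data sets and recomputed alike, in each of which, as here, a carbon-oxygen bond forms, a carbon-nitrogen bond breaks, a carbon-nitrogen single bond becomes a double bond and a carbon-oxygen double bond becomes a single bond. Of a structure only the changing bonds, and which of them have an atom in common, decide on membership; 10 non-hydrogen atoms is the largest member's size.

What do you have at the start? The reactant, `C[N:1]([CH:2]=[O:5])[C:8](=O)O`, is a carbamic acid whose nitrogen, N1, carries three carbon groups: a methyl group, a formyl group and the carboxyl carbon C8. In the formyl group, C2 bears a hydrogen and a double bond to O5. C8 bears a double-bonded oxygen and a hydroxyl group, and its third bond runs to N1. Where does the carboxyl carbon end up? On O5. Look at how the atoms are linked: N1 is joined to C2 and to C8, and C2 is joined to O5, so C8 and O5 stand at the two ends of a chain through N1 and C2. At the saddle point the reacting atoms N1, C2, O5 and C8 form a ring of four atoms. N1-C8 breaks and C8-O5 forms, while N1-C2 rises to a double bond and C2-O5 drops to a single bond. And what do you find in the product? In `C/[N:1]=[CH:2]/[O:5][C:8](=O)O`, N1 bears the methyl group and a double bond to C2, and O5 bridges C2 and C8.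

Geometries from B3LYP-D3(BJ)/def2-SVP; on them electronic energies in the gas phase, barriers from the minimum at the reactant end of the path. This step's barrier reads 45.1 kcal/mol at B3LYP-D3(BJ)/def2-SVP and 43.3 kcal/mol at ωB97M-V/def2-TZVP, a move by -1.8 kcal/mol. In its class, 122 steps computed alike, the same change comes to -1.3 kcal/mol in the median and to between -2.6 kcal/mol and +2.0 kcal/mol in eight of ten: this step lies inside that span. The class moves by -1.3 kcal/mol in the median, by less than its allowance; on a single step the median may help or not; what carries over to a next step computed alike is the barrier at B3LYP-D3(BJ)/def2-SVP plus the class's median, with an allowance of 3.3 kcal/mol, as an estimate of the barrier at ωB97M-V/def2-TZVP: it held in eight of ten or more of these steps. If nothing is added, this step's barrier at B3LYP-D3(BJ)/def2-SVP is 1.8 kcal/mol off the one at ωB97M-V/def2-TZVP; the sum with the median, 43.8 kcal/mol, is 0.5 kcal/mol off, within the allowance. This step is one of the 122 steps counted.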